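In `C1CCN(/[CH:2]=[CH:9]\[O:4][CH2:7][CH:3]=[CH2:8])C1` the reacting atoms form a chain: C2, which carries the pyrrolidine nitrogen, is double-bonded to C9; C9 is bonded to the ether oxygen O4; O4 holds the allylic methylene C7; C7 is joined to C3, and C3 is double-bonded to the terminal methylene C8. In the product `C1CCN([C@@H:2]([CH2:8][CH:3]=[CH2:7])[CH:9]=[O:4])C1` C2 has become a stereocentre bearing the nitrogen, an aldehyde group and an allyl group. Reading one structure against the other, C2-C8 forms and O4-C7 breaks. C9-O4 rises to a double bond, as does C7-C3, while C2-C9 drops to a single bond and C3-C8 does too. At the transition state the reacting atoms form a ring of six atoms, in a boat shape. How high does this saddle point lie, and how does the answer depend on the kind of energy and on the level at which it is quoted? A convention comes before any value: barriers are counted from the reactant at its lowest located minimum; unless something else is named they are given in electronic energy, in the gas phase, at ωB97M-V/def2-TZVP//B3LYP-D3(BJ)/def2-SVP. For this rearrangement the calculation finds a barrier of 32.5 kcal/mol in electronic energy above the reactant at its lowest located minimum at ωB97M-V/def2-TZVP//B3LYP-D3(BJ)/def2-SVP in the gas phase. The kinds of energy are taken in turn, starting with the vibrational ground state: going from electronic energy to electronic energy with zero-point energy at B3LYP-D3(BJ)/def2-SVP in the gas phase lowers the barrier, counted from the reactant at its lowest located minimum, by 1.4 kcal/mol. On the same saddle point this step leaves a barrier of 31.1 kcal/mol in electronic energy with zero-point energy above the reactant at its lowest located minimum at ωB97M-V/def2-TZVP//B3LYP-D3(BJ)/def2-SVP in the gas phase. The enthalpy of activation is the difference in enthalpy between the transition state and the reactant, that is, the electronic energy difference together with the zero-point and thermal contributions. Here, going from electronic energy to enthalpy at B3LYP-D3(BJ)/def2-SVP in the gas phase lowers the barrier, counted from the reactant at its lowest located minimum, by 1.8 kcal/mol. The corresponding value is a barrier of 30.7 kcal/mol in enthalpy above the reactant at its lowest located minimum at ωB97M-V/def2-TZVP//B3LYP-D3(BJ)/def2-SVP in the gas phase. What happens on passing to free energy? In the harmonic treatment, going from electronic energy to free energy (harmonic, 1 atm) at B3LYP-D3(BJ)/def2-SVP in the gas phase moves the barrier, counted from the reactant at its lowest located minimum, by 0.0 kcal/mol, which counts as about the same. With the other handling of the soft vibrations, going from electronic energy to free energy (low modes after Grimme, 1 atm) at B3LYP-D3(BJ)/def2-SVP in the gas phase moves the barrier, counted from the reactant at its lowest located minimum, by 0.6 kcal/mol, which counts as about the same. Changing the standard state in the harmonic treatment yields a barrier of 32.5 kcal/mol in free energy (harmonic, 1 M) above the reactant at its lowest located minimum at ωB97M-V/def2-TZVP//B3LYP-D3(BJ)/def2-SVP in the gas phase. What do other levels give for the same structures? Computed side by side, on the geometries optimised at B3LYP-D3(BJ)/def2-SVP, the saddle point's and those of the minima on both sides, the barrier in electronic energy above the reactant at its lowest located minimum in the gas phase comes to 23.4 kcal/mol at B3LYP-D3(BJ)/def2-SVP, 21.5 kcal/mol at B3LYP-D3(BJ)/def2-TZVP, 32.5 kcal/mol at ωB97X-D/def2-SVP and 32.5 kcal/mol at ωB97M-V/def2-TZVP. Against the level of the geometry itself, in electronic energy in the gas phase, the change from B3LYP-D3(BJ)/def2-SVP to B3LYP-D3(BJ)/def2-TZVP//B3LYP-D3(BJ)/def2-SVP lowers the barrier, counted from the reactant at its lowest located minimum, by 1.9 kcal/mol. For the other functional, in electronic energy in the gas phase, the change from B3LYP-D3(BJ)/def2-SVP to ωB97X-D/def2-SVP//B3LYP-D3(BJ)/def2-SVP raises the barrier, counted from the reactant at its lowest located minimum, by 9.1 kcal/mol. Returning to the starting convention's level, the last kind of energy in the series corresponds to a barrier of 31.9 kcal/mol in free energy (low modes after Grimme, 1 M) above the reactant at its lowest located minimum at ωB97M-V/def2-TZVP//B3LYP-D3(BJ)/def2-SVP in the gas phase.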